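In `C(Oc1[c:3]c2c(c(c1O)Br)COCc1c-2c(c(O)c(c1)O)Br)[CH:5]=[CH2:7]>>C1OCc2c(c(Br)c(c(O)c2)O)-c2[c:3]3[CH2:7][CH:5]COc3c(c(Br)c12)O` one bond has to be made, C7-C3, and the drawing shows no bond that breaks. C7-C5, a double bond in the reactant, becomes single in the product. As drawn, the step is a six-membered ring closure by an aryl radical onto an allyl group. C3 is the radical carbon: it carries no hydrogen and lies between the carbon that joins the two aryl rings and the ring carbon that bears the oxygen of the allyl group. C7 is the terminal methylene carbon of that group, and C5, its neighbour, carries the methylene attached to the oxygen. The same ring carries a bromine atom and a hydroxyl group, neither of them on C3. In the product the unpaired electron sits on C5. How close do C7 and C3 stand at the saddle point, and what has become of C7-C5 there? For the forming bond the computation yields C7-C3 measuring 2.35 Å at the transition state, and C7-C3 measuring 1.51 Å at the path's end. The allyl double bond shows C7-C5 measuring 1.32 Å at the start of the path, C7-C5 measuring 1.34 Å in the transition structure and C7-C5 measuring 1.49 Å at the product end. How high is the barrier to that geometry, and where does the step finish? Both geometries and energies were computed with OrbMol v2, which is a neural network potential. For the energies, values are gas-phase electronic energy, counted from the reactant-side minimum. The step faces a barrier that comes to 6.5 kcal/mol. The balance of the step is a reaction energy that comes to -37.2 kcal/mol between the path's two minima. The path was followed from one initial conformer. The potential imitates ωB97M-V in def2-TZVPD.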